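For the step `CC[N+:7](=[CH2:3])[O-:4].C[C:9]([N+](=O)[O-])=[CH2:5]>>CC[N:7]1[CH2:3][C@:9](C)([N+](=O)[O-])[CH2:5][O:4]1`, how far does the barrier depend on the level of calculation, does this step go with its class, and what is to be allowed for on a next step of that class?

Two bonds have to be made, C3-C9 and O4-C5, and C3-N7 and C9-C5 each drop to a single bond. As drawn, from left to right, this step is a 1,3-dipolar cycloaddition of a nitrone to an alkene.

The nitrone is the left-hand molecule. Its nitrogen, N7, carries a formal positive charge and three partners: an ethyl group, the methylene carbon C3 through a double bond, and O4, which carries a formal negative charge. N7-O4 is drawn as a single bond on both sides of the arrow. C3 bears two hydrogens, and O4 is bonded to N7 alone, so C3 and O4 are the two ends of the three-atom unit C3, N7, O4.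

The alkene is the right-hand molecule. Its double bond joins C9 to the methylene carbon C5. The two carbons differ as drawn: C5 bears two hydrogens, whereas C9 bears a methyl group and a nitro group. The nitro group is attached through its nitrogen and keeps its own pair of formal charges on both sides of the arrow.

The drawn product pairs the ends: C3 joins the substituted carbon C9, and O4 joins the methylene carbon C5. New in the product is a ring of five atoms, N7, C3, C9, C5 and O4, with nitrogen and oxygen adjacent. N7 is now a neutral ring nitrogen bearing the ethyl group, O4 a neutral ring oxygen, and C9 a ring carbon with a methyl group and a nitro group, drawn with a defined configuration.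

Both barriers are electronic energies in the gas phase, counted from the separated molecules, on geometries from B3LYP-D3(BJ)/def2-SVP. This step's numbers are for its exo transition state, which lies above the endo one. Between B3LYP-D3(BJ)/def2-SVP and ωB97M-V/def2-TZVP this step's barrier moves by +5.3 kcal/mol: from 2.8 kcal/mol to 8.1 kcal/mol. In its class, 299 steps computed alike, the same change comes to +5.3 kcal/mol in the median and to between +4.1 kcal/mol and +6.8 kcal/mol in eight of ten: this step lies inside that span. A next step of this class computed alike: its barrier at B3LYP-D3(BJ)/def2-SVP plus the class's median, give or take 1.5 kcal/mol, is what to expect at ωB97M-V/def2-TZVP: it held in eight of ten or more of these steps. For this step the sum is 8.1 kcal/mol and the barrier at ωB97M-V/def2-TZVP 8.1 kcal/mol: 0.0 kcal/mol apart, within the allowance.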